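The drawn structure is `COc1ccc(-c2[nH]c3ccc[c:7]([C:3]([NH:4][c:2]4nc[nH][cH:6]4)=[O:5])c3[n:1]2)cc1OC`. At its far end, a benzene ring with methoxy groups on neighbouring carbons is attached to the carbon lying between the ring nitrogens of a benzimidazole. One of these nitrogens, N1, carries no hydrogen and is bonded to a ring-fusion carbon. Beside that carbon stands C7 of the fused benzene ring. C7 bears the carbonyl carbon C3, which holds O5 and N4. N4 carries H4 and C2 of an imidazole ring, and C2 has C6 and a ring nitrogen as its neighbours. No bond forms or breaks: this is a turn about the bond from carbon to nitrogen of an N-aryl amide. The axis is therefore the bond between C3 and N4, with the benzimidazole and O5 at the carbonyl end and H4 and the imidazole at the nitrogen end. Further bonds adjoin this axis: C7-C3 on one flank and N4-C2 on the other. A neural network potential named OrbMol v2 gave both geometries and energies. The drawing leaves several matters open. Which group faces O5 at each end of the motion? Does the axis stretch on the way up, and does N4 leave the plane of its neighbours? How far does H4 travel from N1, and do the adjoining bonds stay still? What does the climb cost, and where does the second minimum lie?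

C2 and H4 trade places: C2 is on the side of O5 at the outset, H4 at the finish. At the top the dihedral angle O5-C3-N4-H4 comes to 68°; it is about 180° at the outset and about 10° at the finish. The torsion O5-C3-N4-C2 passes from about 0° through -57° at the top to about -165°. At the top C2 and H4 straddle the carbonyl plane and lean toward O5. C3-N4 goes from 1.36 Å through 1.44 Å at the top to 1.37 Å. C3-O5 passes from 1.22 Å at the outset to 1.20 Å at the top and to 1.22 Å at the finish. The potential approximates ωB97M-V with def2-TZVPD. The angle sum at N4 is 360° at the outset, about 335° at the top and 360° at the finish. Only one of the two ways over the top was calculated. The distance H4···N1 passes from 1.9 Å through 3.8 Å at the top to 3.9 Å. C7-C3 turns as well on the way, and a turn about N4-C2 comes with the motion. The twist about N4-C2 (zero when flat) goes from about 0° at the outset to about 55° at the top and to about 35° at the finish. Counting starts at the starting form, with gas-phase electronic energy. The motion demands a climb of 25.6 kcal/mol to the saddle point. The path started from a single initial conformer. The second minimum sits 9.7 kcal/mol above the first, which leaves 15.9 kcal/mol for the reverse step.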